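`C1COC(/[CH:2]=[CH:3]/[CH2:5][SiH3:7])O1>>C1COC([C@@H:2]([SiH3:7])[CH:3]=[CH2:5])O1`

`FC(F)(F)c1ccc(/[CH:2]=[CH:3]/[CH2:5][SiH3:7])cc1>>FC(F)(F)c1ccc([C@@H:2]([CH:3]=[CH2:5])[SiH3:7])cc1`

Each of the two reactions drawn here, read from left to right, is a 1,3-silyl shift of an allylsilane.

The single change between the two structures is the group on C2, a 1,3-dioxolan-2-yl ring in the 1,3-dioxolan-2-yl member and a 4-(trifluoromethyl)phenyl ring in the 4-(trifluoromethyl)phenyl member. One of these groups is a saturated five-membered ring with two oxygen atoms, joined to the chain through the carbon that stands between them. The other is a benzene ring that bears a trifluoromethyl group para to the point of attachment. The remainder is common to both molecules: a three-carbon chain in which C2 is double-bonded to C3, and C3 is joined to the methylene carbon C5, which carries the silyl group through Si7. In both reactions the Si7-C2 bond forms and the Si7-C5 bond breaks. C5-C3 rises to a double bond and C3-C2 drops to a single bond. The varied group sits directly on C2, an atom that gains a bond, and two bonds away from C5, the atom that gives up silicon. Each product has C2 as a saturated carbon bearing hydrogen, the silyl group, the varied group and a terminal vinyl group made of C3 and C5.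

Two barriers that lie 1.0 kcal/mol or less apart count as too close to call; the energies at both levels rest on the geometries optimised at B3LYP-D3(BJ)/def2-SVP; a barrier means, for both members, the height above the reactant at its lowest located minimum; all barriers here are electronic energies in the gas phase.

At B3LYP-D3(BJ)/def2-SVP one finds a barrier of 49.3 kcal/mol for the 1,3-dioxolan-2-yl member and of 47.5 kcal/mol for the 4-(trifluoromethyl)phenyl member: the 4-(trifluoromethyl)phenyl member has the lower barrier, by 1.8 kcal/mol.

At B3LYP-D3(BJ)/def2-TZVP, the 1,3-dioxolan-2-yl member has a barrier of 48.7 kcal/mol and the 4-(trifluoromethyl)phenyl member one of 46.2 kcal/mol; the gap is 2.5 kcal/mol, and the lower barrier is the 4-(trifluoromethyl)phenyl member's.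

The 1,3-dioxolan-2-yl member's barrier moves by -0.6 kcal/mol from B3LYP-D3(BJ)/def2-SVP to B3LYP-D3(BJ)/def2-TZVP, the 4-(trifluoromethyl)phenyl member's by -1.3 kcal/mol; with its sign, as the 4-(trifluoromethyl)phenyl member's barrier less the 1,3-dioxolan-2-yl member's, the gap reads -1.8 kcal/mol and then -2.5 kcal/mol: a move of 0.7 kcal/mol.

Among 257 counted pairs that 198 reactions of the class form, barriers move by 1.3 kcal/mol in the median, gaps by 0.1 kcal/mol, each taken without its sign; in eight of ten pairs the gap moves by 0.4 kcal/mol at most; of the 166 pairs whose gap is called at B3LYP-D3(BJ)/def2-SVP, the order at B3LYP-D3(BJ)/def2-TZVP is the same in 157, the reverse in none and too close to call in 9; the class's count takes in this pair too.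

With a further pair of the class in view, the gap at B3LYP-D3(BJ)/def2-TZVP is estimated as the gap at B3LYP-D3(BJ)/def2-SVP, plus or minus 0.4 kcal/mol in eight cases of ten; a single barrier is another matter: its median move, 1.3 kcal/mol, is at least twice the gap's, 0.1 kcal/mol; these numbers leave aside how near either level comes to the truth.

Here the gap moves by 0.7 kcal/mol, which is beyond the allowance of 0.4 kcal/mol; the 4-(trifluoromethyl)phenyl member has the lower barrier at B3LYP-D3(BJ)/def2-SVP and at B3LYP-D3(BJ)/def2-TZVP alike: the order holds.

How often such an estimate holds was counted on some computed cases of the class; for further cases it may hold less often.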